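The first structure is `CC(=O)CC(C)=C=O`, or with labels `C[C:1](=O)[CH2:8][C:3](C)=[C:2]=O`. At one side a methyl group sits on the carbonyl carbon C1, and the two make up an acetyl group. C1 is bonded to the methylene carbon C8, and C8 is bonded to C3. C3 bears a methyl group and a double bond to C2. C2 is itself double-bonded to an oxygen. Two cumulated double bonds therefore stand side by side, a ketene end.

What does the opening step change? In step 1 C2-C1 forms and C1-C8 breaks. The acetyl group as a whole has a new place of attachment. In the reactant C1 is bonded to C8, and in the product it is bonded to C2.

Which atoms take part? They are C1, C8, C3 and C2. In the reactant C8, C3 and C2 are a row of three carbons, with C1 on one terminus of that row. In the product C1 is on the other terminus. At the saddle point the reacting atoms form a ring of four atoms.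

What molecule does that give? It gives `C=C(C)C(=O)C(C)=O`, with labels `C[C:1](=O)[C:2](=O)[C:3](C)=[CH2:8]`. Here C1 and C2 are neighbours, and each is a carbonyl carbon. Two keto groups stand next to each other. The cumulated pair of double bonds is absent from this drawing: C2-C3 drops to a single bond, and C3-C8 rises to a double bond. C8 has no acetyl group on it and is a terminal methylene carbon. C3 bears its methyl group as before.

How far have the two bonds to C1 come at the saddle point? A word on the measures comes before the numbers: the bond orders are of Wiberg's kind, in the IAO basis and the charges are IAO charges, at B3LYP-D3(BJ)/def2-SVP on the data set's geometries. The optimised structure has 2.02 Å for C1-C8 and 1.95 Å for C2-C1 at the saddle point of step 1. Beside these lengths stand a bond order of 0.44 for C1-C8 and a bond order of 0.40 for C2-C1.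

And the two bonds of the carbon row? The calculation finds a bond order of 1.17 for C2-C3 and a bond order of 1.24 for C3-C8.

What are the labels worth when they are carried into the next step?

Which of several like atoms carries a label into the next step is our convention, no finding; otherwise an atom keeps its label throughout.

What changes in the second step? In step 2 C2-C8 and C1-C3 form and C2-C1 breaks. The acetyl carbon C1 is bonded to C2 in the reactant of this step and to C3 in its product. The methylene carbon C8 has C3 as its one carbon neighbour in the reactant. In the product it has C2 as well.

Which atoms take part this time? They are C1, C2, C3 and C8. At this saddle point too the reacting atoms form a ring of four atoms.

What molecule does that give? It gives `CC(=O)C1(C)CC1=O`, with labels `C[C:1](=O)[C:3]1(C)[C:2](=O)[CH2:8]1`. A three-membered ring has closed. Its members are C3, C2 and C8. C2 is the carbonyl carbon of the ring and C8 is its methylene carbon. C3 is a quaternary carbon that bears both the methyl group and the acetyl group. The double bond of the reactant is used up: C3-C8 drops to a single bond. The two carbonyl carbons are no longer neighbours in this product, and C3 stands between them.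

How far has each changing bond come at this saddle point? In the computed geometry the lengths are 1.63 Å for C2-C8 and 2.34 Å for C1-C3 and 1.88 Å for C2-C1 at the saddle point of step 2. The bond orders there are a bond order of 0.72 for C2-C8, a bond order of 0.21 for C1-C3 and a bond order of 0.44 for C2-C1. The former double bond shows a bond order of 1.13 for C3-C8.

What lies between the pictures of a step? The calculations hold the two sides and the saddle point of each step, and nothing else.

What has changed over the whole chain of steps?

From the first structure to the last, by the labels: C2-C8 and C1-C3 are there at the end and were not at the start; C1-C8 was there at the start and is not at the end; C2-C1 forms and breaks again on the way.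

How high does all this lie?

The energies are electronic energies, without zero-point or thermal corrections; the level is B3LYP-D3/TZVP, the medium the gas phase; a barrier counts from the molecule before its step, optimised on its own. Energies: the RGD1 data set's own, at B3LYP-D3/TZVP; bond orders and charges: ours, at B3LYP-D3(BJ)/def2-SVP on its geometries; the set tied each saddle point to its reaction by a trained classifier and reports no path followed from any of them at a DFT level. The data set lists step 1 in the opposite direction: there the side told here as the reactant is listed as the product, and the barrier told here is counted from the data set's own energies of the saddle point and of that side.

We have joined these steps, which the data set holds as separate entries: one entry's product is the next entry's reactant, and its energies in the two entries agree within 0.05 kcal/mol. The numbers do not say that a molecule would take this road. The profile in kcal/mol, heights counted from the starting molecule: step 1, a barrier of 65.8 to a saddle point at 65.8, product at -2.0; step 2, a barrier of 81.9 to a saddle point at 79.9, product at 18.0.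

On the two directions at the joint: from the product of step 1 the way back is lower than the way on: 67.8 kcal/mol back over step 1's saddle point, 81.9 kcal/mol on over step 2's.

On the height of the second saddle point: the product of step 1 lies 2.0 kcal/mol below the starting molecule; step 2's barrier is 81.9 kcal/mol; so its saddle point lies 79.9 kcal/mol above the starting molecule.

As for the top, the highest point of this chain is the saddle point of step 2, 79.9 kcal/mol above the starting molecule.

At the far side, the end of this chain lies 18.0 kcal/mol above the starting molecule.

Among the steps, in the calculation, the largest barrier, 81.9 kcal/mol, is step 2's, and no rise to a later saddle point is larger: judged by electronic energy, step 2 is the slowest step of this chain.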